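Put this step on the board and read it with me: `C[C:8]1=[CH:6]CC[CH:9]=[CH:3]1.CNC(=O)[CH:5]=[CH2:2]>>CNC(=O)[C@H:5]1[C@@H:6]2CC[C@@H:9]([CH:3]=[C:8]2C)[CH2:2]1`. The forecaster thought that the six-membered ring of the left-hand molecule would lock the diene in its reactive shape. It expected no conformational penalty to be paid, and it expected that to keep the barrier down.

As drawn, from left to right, this step is a Diels-Alder reaction. Partner A is `C[C:8]1=[CH:6]CC[CH:9]=[CH:3]1`, which bears C3, C6, C8 and C9, and partner B is `[CH2:2]=[CH:5]C(=O)NC`, which bears C2 and C5. Now read the drawing. A methyl group stands on C8, and the methylcarbamoyl group stands on C5. Two bonds form, C6-C5 and C9-C2. C8-C3 rises to a double bond, while C6-C8, C3-C9 and C5-C2 each drop to a single bond.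

What would you make of the two substituents? The forecaster reasoned that the methylcarbamoyl group would draw electron density out of the double bond and narrow the frontier gap. It reasoned that the methyl group would push electron density into the diene. The forecaster concluded that the two partners would be reasonably matched. The forecaster inferred its barrier from that match and from the locked ring.

And the two forming bonds? The forecaster argued that the terminal carbon C2 should carry the larger coefficient in the accepting orbital. C9-C2 should then be the more developed bond, and C6-C5 should be the longer one. The forecaster thought that the methyl group would make C6 the more electron-rich terminus, and that C5 would be the less electrophilic carbon. It expected this pairing to cancel part of the push toward unequal bonds.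

Where should the saddle point lie? The forecaster reasoned that a strongly exothermic step would have an early transition state. Both forming bonds should still be long, and the carbon-carbon bonds of the reactants should be only slightly stretched.

Now turn to the calculation. For everything that comes, here the level is ωB97M-V/def2-TZVP//B3LYP-D3(BJ)/def2-SVP in the gas phase, energies are told in electronic energy and a barrier is measured from the separated molecules, save where something else is named. Which pairing of frontier orbitals lies closer? The gap from the HOMO of partner B to the LUMO of partner A at B3LYP-D3(BJ)/def2-SVP, 6.3 eV, is larger than the gap from the HOMO of partner A to the LUMO of partner B at B3LYP-D3(BJ)/def2-SVP, 4.7 eV.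

What does it cost to bend the partners into shape, and what do they win back? The 21.5 kcal/mol of electronic energy to distort partner A, the 8.9 kcal/mol of electronic energy to distort partner B and the electronic interaction energy of -20.5 kcal/mol between them add up to the barrier of 9.9 kcal/mol in electronic energy above the separated molecules at B3LYP-D3(BJ)/def2-SVP in the gas phase. The height to carry forward from this step is a 17.7 kcal/mol barrier at ωB97M-V/def2-TZVP//B3LYP-D3(BJ)/def2-SVP in the gas phase, in electronic energy, above the separated molecules. The blind forecast of 17.5 kcal/mol for the barrier in electronic energy above the separated molecules at ωB97M-V/def2-TZVP//B3LYP-D3(BJ)/def2-SVP in the gas phase came out 0.2 kcal/mol too low, which counts as a hit.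

Where does the path end? Next comes a reaction energy of -39.9 kcal/mol at ωB97M-V/def2-TZVP//B3LYP-D3(BJ)/def2-SVP in the gas phase, in electronic energy, between the separate, relaxed molecules of the two sides. The path has a single stage.

Now look at the saddle point itself. The optimised structure has C6-C5 measuring 2.40 Å at the transition state. The forecast of 2.32 Å for C6-C5 came out 0.08 Å too short, which counts as a hit. At the methylene end of partner B you find C9-C2 measuring 2.13 Å. The forecast of 2.18 Å for C9-C2 came out 0.05 Å too long, which counts as a hit. For scale, the path closes with C6-C5 measuring 1.56 Å at the product end of the path and C9-C2 measuring 1.55 Å.

How far have the bonds come? Here bond orders are Wiberg bond orders in the IAO basis and charges are IAO charges, at B3LYP-D3(BJ)/def2-SVP. The saddle point carries a bond order of 0.27 for C6-C5 at the transition state and a bond order of 0.41 for C9-C2. Inside the ring of six reacting atoms you also find a bond order of 1.34 for C8-C3, a bond order of 1.48 for C6-C8 and a bond order of 1.45 for C3-C9. The drawn double bond of partner B comes in with a bond order of 1.48 for C5-C2. C6-C5 has covered 28% of the way to its product bond order, and C9-C2 has covered 42% of the way to its product bond order. The two forming bonds have made 35% of their change in bond order on average. The blind forecast that the transition state would be early holds: the saddle point is early.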